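Let us take our time over this board and begin with what is drawn. The step as drawn is `COC(=O)[C:4](C#N)=[N+:5]=[N-:7].CC(=O)[C:9](C)=[CH2:3]>>COC(=O)[C@@:4]1(C#N)[N:5]=[N:7][CH2:3][C@:9]1(C)C(C)=O`. On the left we have a carbon, C4, carrying two groups, a methyl ester group and a cyano group, and joined to N5, which in turn is joined to the terminal nitrogen N7. As drawn, N5 bears a formal plus charge and N7 a formal minus charge. In the other molecule the double bond runs between C9 and the methylene end, C3. C9 carries a methyl group and an acetyl group, while C3 carries its two hydrogens.

As drawn, from left to right, this step is a 1,3-dipolar cycloaddition of a diazo compound to an alkene.

Now the bookkeeping of the bonds. Two bonds form, C4-C9 and N7-C3. C4-N5 drops to a single bond, and C9-C3 drops to a single bond as well. The product holds a ring of five atoms. Going round it we meet C4, N5, N7, C3 and C9, and then C4 again. In that ring C4 carries the ester group, the cyano group, N5 and C9, and C9 carries the methyl group, the acetyl group, C3 and C4. N5 and N7 carry no formal charge in the product as drawn, and the drawing fixes a configuration at C4 and at C9.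

We want to follow all this along the path, and we need our terms on the board. The level here is B3LYP-D3(BJ)/def2-SVP in the gas phase and the kind of energy electronic energy, save where another is named; a barrier is measured from the complex of the two partners. In the same way, by bond order is meant the Wiberg bond order in the IAO basis, by charge the IAO charge.

We put one finger on C4 and C9 and another on N7 and C3. Once 4% of the stretch of the path in which the bonds change lies behind, the electronic energy at B3LYP-D3(BJ)/def2-SVP in the gas phase has come to 11.7 kcal/mol above the complex of the two partners; C4-C9 measures 2.80 Å (bond order 0.04), N7-C3 measures 2.43 Å (0.08).

Where does the transition state lie? The transition state comes at 44% of the stretch of the path in which the bonds change.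

How far have the bond changes come there? Judged by how far the bond changes have come, the transition state is early. The path runs in one stage.

And how high does the path stand at that saddle point? The climb comes out as a barrier of 23.7 kcal/mol in electronic energy above the complex of the two partners at B3LYP-D3(BJ)/def2-SVP in the gas phase. Beside it we write a barrier of 27.5 kcal/mol in electronic energy above the complex of the two partners at ωB97M-V/def2-TZVP//B3LYP-D3(BJ)/def2-SVP in the gas phase.

We go on along the path and look again at C4 and C9, then at N7 and C3. Once 75% of the stretch of the path in which the bonds change lies behind, the electronic energy at B3LYP-D3(BJ)/def2-SVP in the gas phase has come to 12.1 kcal/mol above the complex of the two partners; C4-C9 measures 2.09 Å (bond order 0.60), N7-C3 measures 1.55 Å (0.91).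

From the point at 75% of that stretch the energy has 20.6 kcal/mol yet to fall to the minimum at the product end of the path. The step as a whole carries a -8.5 kcal/mol reaction energy in electronic energy between the minima at the two ends of the path at B3LYP-D3(BJ)/def2-SVP in the gas phase. On the same geometries the more reliable ωB97M-V/def2-TZVP gives this step a reaction energy of -17.2 kcal/mol.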